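What sits on the reacting atoms of `Fc1cccc(/[CH:1]=[CH:3]/[CH2:7][O:9][C:8](C(Cl)(Cl)Cl)=[NH:4])c1>>Fc1cccc([C@@H:1]([NH:4][C:8](C(Cl)(Cl)Cl)=[O:9])[CH:3]=[CH2:7])c1`? C1 bears a hydrogen and an aryl ring with fluorine meta to the chain, C3 bears a hydrogen, and C7 is a methylene carrying O9. C8 joins O9 to N4 and bears the trichloromethyl group.

As drawn, from left to right, this step is a [3,3]-sigmatropic rearrangement of an allylic imidate to an amide (the Overman type).

What has to change? N4-C1 forms and O9-C7 breaks. C8-O9 rises to a double bond and N4-C8 drops to a single bond, while C7-C3 rises to a double bond and C3-C1 drops to a single bond. In the calculation the reacting atoms form a ring of six atoms at the saddle point, in a chair.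

What could be said from the structures alone? The forecaster reasoned that the trichloromethyl group would make N4 comparatively nucleophilic (a mistake, as this electron-withdrawing group makes N4 less nucleophilic) and weaken the bond that breaks. The forecaster expected this group to lower the barrier. It reasoned that the aryl ring would stabilise a developing partial positive charge on C1. The forecaster argued that an amide carbon-oxygen double bond should replace a weaker carbon-nitrogen double bond. It expected that exchange to outweigh the conjugation lost between the alkene and the ring.

How high is the climb, then, and measured how? Unless something else is named, an energy here is an electronic energy at ωB97M-V/def2-TZVP on geometries from B3LYP-D3(BJ)/def2-SVP in the gas phase, and a barrier is counted from the reactant at its lowest located minimum. The calculation gives a barrier of 35.1 kcal/mol in electronic energy above the reactant at its lowest located minimum at ωB97M-V/def2-TZVP//B3LYP-D3(BJ)/def2-SVP in the gas phase. On the height of the climb: the blind forecast of 28.0 kcal/mol for the barrier in electronic energy above the reactant at its lowest located minimum at ωB97M-V/def2-TZVP//B3LYP-D3(BJ)/def2-SVP in the gas phase came out 7.1 kcal/mol too low.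

But which barrier is that? One saddle point can be asked for several kinds of energy. First comes a barrier of 33.6 kcal/mol in electronic energy with zero-point energy above the reactant at its lowest located minimum at ωB97M-V/def2-TZVP//B3LYP-D3(BJ)/def2-SVP in the gas phase. Next stands a barrier of 33.3 kcal/mol in enthalpy above the reactant at its lowest located minimum at ωB97M-V/def2-TZVP//B3LYP-D3(BJ)/def2-SVP in the gas phase.

The free energy of activation is the difference in Gibbs free energy between the saddle point and the reactant, the quantity that enters the rate constant of the step.

With low modes and standard state both settled, there remains a barrier of 34.7 kcal/mol in free energy (low modes after Grimme, 1 M) above the reactant at its lowest located minimum at ωB97M-V/def2-TZVP//B3LYP-D3(BJ)/def2-SVP in the gas phase.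

How much rests on the choice of level? The barrier in electronic energy above the reactant at its lowest located minimum in the gas phase, always with the saddle point and the minima on both sides as optimised at B3LYP-D3(BJ)/def2-SVP, comes to 29.6 kcal/mol at B3LYP-D3(BJ)/def2-SVP, 38.0 kcal/mol at M06-2X/6-31G(d), 32.4 kcal/mol at PBE0-D3(BJ)/def2-TZVP, 35.4 kcal/mol at ωB97X-D/def2-TZVP and 35.1 kcal/mol at ωB97M-V/def2-TZVP.

What of a surrounding continuum? Going from the gas phase to a conductor-like polarizable continuum model of acetonitrile at B3LYP-D3(BJ)/def2-SVP, in electronic energy, lowers the barrier, counted from the reactant at its lowest located minimum, by 2.4 kcal/mol, while going from the gas phase to a conductor-like polarizable continuum model of toluene at B3LYP-D3(BJ)/def2-SVP, in electronic energy, lowers the barrier, counted from the reactant at its lowest located minimum, by 1.3 kcal/mol.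

Where does the step lead? The path ends with a reaction energy in electronic energy between the minima at the two ends of the path at ωB97M-V/def2-TZVP//B3LYP-D3(BJ)/def2-SVP in the gas phase that comes to -13.0 kcal/mol. The two sides show a reaction energy in electronic energy between the separate, relaxed molecules of the two sides at ωB97M-V/def2-TZVP//B3LYP-D3(BJ)/def2-SVP in the gas phase that comes to -14.7 kcal/mol. The blind forecast of -18.0 kcal/mol for the reaction energy in electronic energy between the separate, relaxed molecules of the two sides at ωB97M-V/def2-TZVP//B3LYP-D3(BJ)/def2-SVP in the gas phase came out 3.3 kcal/mol too low.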